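`N#Cc1cccc([C:5]#[N+:7][O-:6])c1.CO[C:1]#[C:8]C`

The question is this: across four nitrile oxides adding to one alkyne, how high is the barrier for each group on C5, and what else changes from member to member?

The alkyne `C[C:8]#[C:1]OC` bears a methoxy group on C1 and a methyl group on C8, and it is the same in all four members. Its partner is a chain of C5, N7 and O6, with a formal positive charge on N7 and a formal negative charge on O6. The group that varies sits directly on C5. For the 3-cyanophenyl member the labelled reaction is `N#Cc1cccc([C:5]#[N+:7][O-:6])c1.CO[C:1]#[C:8]C>>CO[c:1]1[o:6][n:7][c:5](-c2cccc(C#N)c2)[c:8]1C`. Two bonds form, C5-C8 and O6-C1, and the reacting atoms C5, N7, O6, C1 and C8 form a ring of five atoms at the transition state. The product `CO[c:1]1[o:6][n:7][c:5](-c2cccc(C#N)c2)[c:8]1C` carries the methoxy group on C1, the methyl group on C8 and the varied group on C5.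

Two of the partners put a benzene ring on C5: `N#Cc1cccc([C:5]#[N+:7][O-:6])c1` in the 3-cyanophenyl member and `[O-:6][N+:7]#[C:5]c1cccc(F)c1` in the 3-fluorophenyl member. In both, the substituent stands meta to the ring carbon bonded to C5. The other two put a saturated carbon on C5: `CC(C)C#[N+][O-]` in the isopropyl member, where that carbon bears two methyl groups, and `CCC#[N+][O-]` in the ethyl member, where it bears one.

From the structures alone, one would expect the methoxy group on C1 to make the alkyne strongly electron rich. The forecaster reasoned that the barrier should then depend mainly on how low the accepting orbital of the dipole lay. The forecaster argued that a more electron-poor dipole would take up density from the alkyne more easily and would give a lower barrier. A benzene ring on C5 should conjugate with the dipole and should bring that accepting level below the level found with an alkyl chain. A withdrawing substituent on that ring should bring it down further. The forecaster judged that the cyano group would withdraw more strongly than fluorine. The two alkyl groups would lack that conjugation and would donate mildly. The forecaster thought that the ethyl group would donate slightly less than the isopropyl group. Branching at the carbon on C5 should add inductive donation and should encumber the forming C5-C8 bond. The forecaster expected that the barriers would rise from the 3-cyanophenyl member through the 3-fluorophenyl member and the ethyl member to the isopropyl member.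

For the energies, the level is ωB97M-V/def2-TZVP//B3LYP-D3(BJ)/def2-SVP in the gas phase, the energies are given in electronic energy and a barrier is counted from the separated molecules, unless something else is named. Now the barriers of the four members.

The blind forecast that the barriers would rise in the order the 3-cyanophenyl member, the 3-fluorophenyl member, the ethyl member and the isopropyl member stays open: the calculation does not settle it: in rising order of the barrier in electronic energy above the separated molecules at ωB97M-V/def2-TZVP//B3LYP-D3(BJ)/def2-SVP in the gas phase: the 3-cyanophenyl member, 15.2 kcal/mol, and the 3-fluorophenyl member, 15.3 kcal/mol, and the isopropyl member, 15.4 kcal/mol, and the ethyl member, 15.8 kcal/mol, about the same. The four values cover a range of 0.6 kcal/mol between the lowest and the highest value of the barrier in electronic energy above the separated molecules at ωB97M-V/def2-TZVP//B3LYP-D3(BJ)/def2-SVP in the gas phase in the series.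

Which other quantity changes from member to member? The reaction energy is the first to ask about. The remaining products of the ring closure are `COc1onc(-c2cccc(F)c2)c1C`, `COc1onc(C(C)C)c1C` and `CCc1noc(OC)c1C`. In rising order of the reaction energy in electronic energy between the separate, relaxed molecules of the two sides at ωB97M-V/def2-TZVP//B3LYP-D3(BJ)/def2-SVP in the gas phase: the 3-cyanophenyl member, -94.9 kcal/mol; the 3-fluorophenyl member, -93.5 kcal/mol, and the ethyl member, -92.9 kcal/mol, and the isopropyl member, -92.9 kcal/mol, about the same.

The geometry and the charges at the transition state come next, and here the bond orders are of Wiberg's kind, in the IAO basis and the charges are IAO charges, at B3LYP-D3(BJ)/def2-SVP. The transition state is early in all four members. Along C5-C8 the optimised structures show a C5-C8 distance of 2.20 Å at the transition state of the 3-cyanophenyl member and a C5-C8 distance of 2.23 Å at the transition state of the 3-fluorophenyl member. The two remaining members show a C5-C8 distance of 2.24 Å at the transition state of the isopropyl member and a C5-C8 distance of 2.23 Å at the transition state of the ethyl member. Turning to O6-C1, in rising order of the length of O6-C1 at the transition state: the 3-fluorophenyl member, 2.50 Å, and the isopropyl member, 2.51 Å, and the ethyl member, 2.52 Å, about the same; the 3-cyanophenyl member, 2.59 Å.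

The charges are the last quantity to compare, beginning with C8 and C1, the two carbons of the alkyne. The 3-cyanophenyl member carries -0.15 e on C8 at the transition state of the 3-cyanophenyl member and 0.17 e on C1. In the 3-fluorophenyl member these two atoms hold -0.15 e on C8 at the transition state of the 3-fluorophenyl member and 0.17 e on C1. The ethyl member has -0.16 e on C8 at the transition state of the ethyl member and 0.16 e on C1. The isopropyl member has -0.16 e on C8 at the transition state of the isopropyl member and 0.16 e on C1. On the other partner, the atoms to look at are C5 and O6. The calculation places 0.02 e on C5 at the transition state of the 3-cyanophenyl member and -0.37 e on O6. For the isopropyl member the same atoms hold 0.03 e on C5 at the transition state of the isopropyl member and -0.38 e on O6.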